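The structures as drawn, `CC(=O)[CH:6]=[N+:7]=[N-:4].COC(OC)[C:1](C)=[CH2:2]>>COC(OC)[C@@:1]1(C)[N:4]=[N:7][C@H:6](C(C)=O)[CH2:2]1`, place an acetyl group and a hydrogen on the diazo carbon C6, which is bonded to N7, and N7 in turn to the terminal nitrogen N4. On the alkene, C1 bears a methyl group and a dimethoxymethyl group, while C2 is a methylene end. The step drawn here, read from left to right, is a 1,3-dipolar cycloaddition of a diazo compound to an alkene. Two bonds form, C6-C2 and N4-C1, and they close a five-membered ring. C6-N7 drops to a single bond, and C2-C1 drops to a single bond.

The forecaster reasoned that the acetyl group would lower the accepting orbital of the dipole. It reasoned that the alkene would then act as the donor partner. The forecaster judged this pairing only moderately matched, and it expected the barrier to reflect that match. The forecaster reasoned that two pi bonds would give way to two sigma bonds. The forecaster expected the loss of conjugation between the acetyl group and the diazo unit to temper the gain, and it expected the same of the quaternary centre at C1. The step should still run downhill.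

For the energies that follow, the level is ωB97M-V/def2-TZVP//B3LYP-D3(BJ)/def2-SVP in the gas phase, the energies are given in electronic energy and a barrier is counted from the separated molecules, unless something else is named. The calculation finds a barrier of 16.8 kcal/mol at ωB97M-V/def2-TZVP//B3LYP-D3(BJ)/def2-SVP in the gas phase, in electronic energy, above the separated molecules for the saddle point. On the height of this saddle point, the blind forecast of 18.0 kcal/mol for the barrier in electronic energy above the separated molecules at ωB97M-V/def2-TZVP//B3LYP-D3(BJ)/def2-SVP in the gas phase was 1.2 kcal/mol too high, which counts as a hit.

The zero-point term comes next, and with it the saddle point stands at a barrier of 18.0 kcal/mol at ωB97M-V/def2-TZVP//B3LYP-D3(BJ)/def2-SVP in the gas phase, in electronic energy with zero-point energy, above the separated molecules. The enthalpy of activation is the difference in enthalpy between the saddle point and the separated molecules, with the zero-point, thermal and pressure-volume terms included in each. For this step the computed value is a barrier of 17.5 kcal/mol at ωB97M-V/def2-TZVP//B3LYP-D3(BJ)/def2-SVP in the gas phase, in enthalpy, above the separated molecules. Passing to free energy brings a barrier of 31.1 kcal/mol at ωB97M-V/def2-TZVP//B3LYP-D3(BJ)/def2-SVP in the gas phase, in free energy (harmonic, 1 atm), above the separated molecules. Changing the standard state alone yields a barrier of 29.2 kcal/mol at ωB97M-V/def2-TZVP//B3LYP-D3(BJ)/def2-SVP in the gas phase, in free energy (harmonic, 1 M), above the separated molecules. The treatment of the low modes gives a barrier of 31.9 kcal/mol at ωB97M-V/def2-TZVP//B3LYP-D3(BJ)/def2-SVP in the gas phase, in free energy (low modes after Grimme, 1 atm), above the separated molecules. With both changes applied, the saddle point stands at a barrier of 30.0 kcal/mol at ωB97M-V/def2-TZVP//B3LYP-D3(BJ)/def2-SVP in the gas phase, in free energy (low modes after Grimme, 1 M), above the separated molecules.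

The step ends with a reaction energy of -35.3 kcal/mol at ωB97M-V/def2-TZVP//B3LYP-D3(BJ)/def2-SVP in the gas phase, in electronic energy, between the separate, relaxed molecules of the two sides. The blind forecast of -32.0 kcal/mol for the reaction energy in electronic energy between the separate, relaxed molecules of the two sides at ωB97M-V/def2-TZVP//B3LYP-D3(BJ)/def2-SVP in the gas phase was 3.3 kcal/mol too high. The path closes with a reaction energy of -29.5 kcal/mol at ωB97M-V/def2-TZVP//B3LYP-D3(BJ)/def2-SVP in the gas phase, in electronic energy, between the minima at the two ends of the path. The same path carries a reaction energy of -22.0 kcal/mol at B3LYP-D3(BJ)/def2-SVP in the gas phase, in electronic energy, between the minima at the two ends of the path.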